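For the step `C/[N:3]=[N+:9](\C)[N-:5]C(=O)C(F)(F)F.COC(=O)[CH:6]=[CH2:8]>>COC(=O)[C@H:6]1[N:3](C)[N:9](C)[N:5](C(=O)C(F)(F)F)[CH2:8]1`, the question is how high the barrier is, how long the two forming bonds are at the transition state, and where on the path that transition state stands.

On seeing the structures, the forecaster thought of N3 and N5 as the two ends of a three-nitrogen dipole with N9 as its cationic centre, and it reasoned that these ends should add across the carbon-carbon double bond of the second molecule. As drawn, from left to right, this step is a 1,3-dipolar cycloaddition of an azimine to an alkene. Partner A is `C/[N:3]=[N+:9](\C)[N-:5]C(=O)C(F)(F)F`, which bears N3, N5 and N9, and partner B is `[CH2:8]=[CH:6]C(=O)OC`, which bears C6 and C8.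

Read off the drawing, N3 and N9 each carry a methyl group, N5 carries the trifluoroacetyl group, C6 bears the ester group and C8 is a methylene end. N9 has the formal positive charge and N5 the formal negative one. Two bonds form, N3-C6 and N5-C8, and they close a ring of five atoms, three nitrogens and two carbons. The ring atoms run C6, N3, N9, N5, C8 and back to C6. N3-N9 and C6-C8, both drawn double, each drop to a single bond. N9-N5 is drawn single on both sides.

The forecaster reasoned that C8 should be the electrophilic site of the alkene, since the ester group would polarise it. It pictured C6 as the carbon where negative character would develop at the transition state. It reasoned that N5 should be the nucleophilic end of the dipole, even though the trifluoroacetyl group should pull density away from it. From this the forecaster concluded that N5-C8 should be the shorter forming bond at the transition state. It expected N3-C6 to be the longer one, because that bond would join the methylated nitrogen to the ester-bearing carbon. The forecaster argued that the trifluoroacetyl group would narrow the difference between the two ends of the dipole. On the barrier, the forecaster assumed that the acyl group would raise it somewhat above that of a free azimine. It expected long forming bonds and only partial pyramidalization at the carbons. From these the forecaster concluded that the transition state should be early.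

The answer starts with the energy. The level is ωB97M-V/def2-TZVP//B3LYP-D3(BJ)/def2-SVP in the gas phase and the energies are given in electronic energy, unless something else is named; a barrier is counted from the separated molecules. The path computed for this step runs through the exo saddle point. For the climb to the saddle point, the calculation gives a barrier of 6.5 kcal/mol in electronic energy above the separated molecules at ωB97M-V/def2-TZVP//B3LYP-D3(BJ)/def2-SVP in the gas phase. The blind forecast of 15.0 kcal/mol for the barrier in electronic energy above the separated molecules at ωB97M-V/def2-TZVP//B3LYP-D3(BJ)/def2-SVP in the gas phase came out 8.5 kcal/mol too high. Across the whole step the calculation has a reaction energy in electronic energy between the separate, relaxed molecules of the two sides at ωB97M-V/def2-TZVP//B3LYP-D3(BJ)/def2-SVP in the gas phase that comes to -44.2 kcal/mol.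

The geometry of the saddle point comes next, one forming bond at a time. Between the methylated nitrogen and the ester-bearing carbon, the optimised structure has an N3-C6 distance of 2.17 Å at the transition state. The forecast of 2.30 Å for N3-C6 came out 0.13 Å too long, which counts as a hit. Between the acylated nitrogen and the methylene end, the same structure has an N5-C8 distance of 2.02 Å. The forecast of 2.08 Å for N5-C8 came out 0.06 Å too long, which counts as a hit. The finished ring has an N3-C6 distance of 1.48 Å at the product end of the path and an N5-C8 distance of 1.47 Å.

What remains is the position of the transition state on the path. By bond order is meant the Wiberg bond order in the IAO basis, by charge the IAO charge, at B3LYP-D3(BJ)/def2-SVP. Along the path the bonds change in one stage. The two new bonds appear at the saddle point as N3-C6 with a bond order of 0.36 at the transition state and N5-C8 with a bond order of 0.43. Read side by side, the bond order of N5-C8 at the transition state, 0.43, is larger than that of N3-C6, 0.36. The three bonds of the old framework stand there as N3-N9 with a bond order of 1.35 at the transition state, C6-C8 with a bond order of 1.44 and N9-N5 with a bond order of 1.17. The two molecules at that point carry a net charge of -0.01 e on partner A at the transition state and a net charge of 0.01 e on partner B at the transition state. Along the same measure of bond order, N3-C6 has made 36% of its change in bond order at the transition state, and N5-C8 has made 44% of its change in bond order. On average the two forming bonds stand at 40% of their change in bond order. The blind forecast that the transition state would be early does not hold: the transition state is central.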